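Reading the drawing for what sits at each reacting atom: `[BH3-:4][NH3+:7].C1CC[C:3](=[O:2])C1>>[BH2:4][NH2:7].C1CC[CH:3]([OH:2])C1`. As drawn, from left to right, this step is a transfer of two hydrogens from an amine borane to a carbonyl group.

The left partner is ammonia borane, a boron and a nitrogen joined by the single bond B4-N7. B4 has four bonds as drawn: three to hydrogens, one of them H4, and one to N7. It carries a formal negative charge. N7 also has four bonds as drawn: three to hydrogens, one of them H7, and one to B4. It carries a formal positive charge. Neither atom bears a carbon group, a halogen or a ring.

The right partner is cyclopentanone, a saturated ring of five carbons with one carbonyl group. C3 is the carbonyl carbon, double-bonded to O2, and its two other bonds go to ring methylene groups, so C3 has no hydrogen of its own. O2 is terminal and has no hydrogen either. The two methylene groups flanking C3 carry nothing beyond their hydrogens, and the ring has no substituent.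

The labelled bonds that change can be read from the two sides. H4 passes from boron to carbon: B4-H4 breaks and H4-C3 forms. H7 passes from nitrogen to oxygen: H7-N7 breaks and H7-O2 forms. C3-O2 drops to a single bond in the same step. The carbon-carbon bonds of the ring stay as drawn.

New on the right are cyclopentanol, where C3 bears the former H4 and a hydroxyl group made of O2 and the former H7, and aminoborane, where B4 and N7 have three bonds each as drawn and are both formally neutral.

On geometries from B3LYP-D3(BJ)/def2-SVP throughout: electronic energies in the gas phase, with barriers from the separated molecules. Between B3LYP/def2-SVP and B3LYP-D3(BJ)/def2-SVP this step's barrier moves by -5.2 kcal/mol: from 7.9 kcal/mol to 2.7 kcal/mol. For that change the class's median is -5.5 kcal/mol over 34 steps computed alike; eight of ten lie between -6.5 kcal/mol and -4.8 kcal/mol; this step lies inside that span. A next step of this class computed alike: its barrier at B3LYP/def2-SVP plus the class's median, give or take 1.0 kcal/mol, is what to expect at B3LYP-D3(BJ)/def2-SVP: it held in eight of ten or more of these steps. For this step the sum is 2.4 kcal/mol and the barrier at B3LYP-D3(BJ)/def2-SVP 2.7 kcal/mol: 0.3 kcal/mol apart, within the allowance.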